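`[H]/N=[C:7](\C)[N+:1](=[CH2:9])/[CH:4]=[CH:2]\[CH2-:3]`

Two bonds decide this step: C3-C7 forms and C7-N1 breaks. Everything else is bookkeeping around them, so let us read the structures slowly.

The reactant is `[H]/N=[C:7](\C)[N+:1](=[CH2:9])/[CH:4]=[CH:2]\[CH2-:3]`. Its nitrogen N1 carries a formal positive charge and holds three carbon neighbours: C7 of the imine group, the methylene C9, and C4 of the chain. At the other end of that chain, C3 carries the formal negative charge. The product is `[H]/N=[C:7](\C)[CH2:3]/[CH:2]=[CH:4]\[N:1]=[CH2:9]`, with no formal charges drawn. The imine carbon C7 has left N1 and now sits on C3. As drawn, C3-C2 stays a single bond, and C4-C2 stays a double bond. The atoms N1, C4, C2, C3 and C7 are the ones involved, and at the saddle point the reacting atoms form a ring of five atoms.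

What has to be known before any number is quoted? The ground rules: barriers are counted from the minimum at the reactant end of the path; unless something else is named they are given in electronic energy, in the gas phase, at B3LYP-D3(BJ)/def2-SVP. The saddle point and the minima on both sides were optimised there, and every other level is a single point on those geometries.

How high is the climb at the geometry's own level? The calculation finds a barrier of 15.9 kcal/mol in electronic energy above the minimum at the reactant end of the path at B3LYP-D3(BJ)/def2-SVP in the gas phase. And where does the path end? The same calculation has a reaction energy in electronic energy between the minima at the two ends of the path at B3LYP-D3(BJ)/def2-SVP in the gas phase that comes to -29.7 kcal/mol.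

A sceptic asks next how much of this number belongs to the level. What remains when the dispersion term is taken out? The single points yield a barrier of 16.6 kcal/mol in electronic energy above the minimum at the reactant end of the path at B3LYP/def2-SVP//B3LYP-D3(BJ)/def2-SVP in the gas phase. As for the shift, at B3LYP-D3(BJ)/def2-SVP, in electronic energy, the D3(BJ) dispersion term moves the barrier, counted from the minimum at the reactant end of the path, by 0.6 kcal/mol, which counts as about the same. For the two ends of the path, this level has a reaction energy in electronic energy between the minima at the two ends of the path at B3LYP/def2-SVP//B3LYP-D3(BJ)/def2-SVP in the gas phase that comes to -31.0 kcal/mol.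

What does the third level say of the same saddle point? Here the climb comes out as a barrier of 15.0 kcal/mol in electronic energy above the minimum at the reactant end of the path at M06-2X/def2-TZVP//B3LYP-D3(BJ)/def2-SVP in the gas phase. The ends of the path are separated by a reaction energy in electronic energy between the minima at the two ends of the path at M06-2X/def2-TZVP//B3LYP-D3(BJ)/def2-SVP in the gas phase that comes to -33.0 kcal/mol. How does that barrier stand against the starting value? Going from B3LYP-D3(BJ)/def2-SVP to M06-2X/def2-TZVP//B3LYP-D3(BJ)/def2-SVP, in electronic energy in the gas phase, moves the barrier, counted from the minimum at the reactant end of the path, by 0.9 kcal/mol, which counts as about the same.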